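Which bonds have to be made and broken, atom by atom, in `C[C:3]#[N+:2][N-:5][C:4](C1CCCC1)=[CH2:9]>>C[C:3]1=[N:2][N:5]=[C:4](C2CCCC2)[CH2:9]1`?

As drawn, from left to right, this step is a 1,5-electrocyclisation of an N-vinyl nitrile imine.

One bond has to be made: C3-C9 forms, and it joins the two ends of the open chain. No bond has to be broken outright in the drawing; the remaining bonds of the chain change their order instead. C3-N2 is a triple bond in the reactant and drops to a double bond. C4-C9 is a double bond in the reactant and drops to a single bond. N5-C4 is a single bond in the reactant and rises to a double bond. N5-N2 is drawn as a single bond on both sides of the arrow.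

Now look at what sits on each atom of the reactant. It is an open chain of five heavy atoms, C3, N2, N5, C4 and C9, with two substituents on it. C3 is the carbon at one end; it bears a methyl group and carries no hydrogen. N2 holds the formal positive charge and N5 the formal negative charge, so the molecule is neutral overall. Neither nitrogen bears a substituent. C4 bears a cyclopentyl group, attached through one of its ring carbons, and none of the bonds of that group changes. C9 is a terminal methylene carbon with two hydrogens.

The product is a neutral ring of five atoms, closed by the new C3-C9 bond, with both formal charges gone. In it C3 keeps the methyl group, C4 keeps the cyclopentyl group, and C9 is a ring methylene between them.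

Barriers from the reactant at its lowest located minimum, in electronic energy, in the gas phase, on geometries optimised at B3LYP-D3(BJ)/def2-SVP. 18.6 kcal/mol at M06-2X/def2-TZVP, 14.7 kcal/mol at ωB97M-V/def2-TZVP: this step's barrier moves by -3.9 kcal/mol between the two. Over 52 steps of the class, computed alike, that change has a median of -4.8 kcal/mol; its middle eight tenths run from -5.1 kcal/mol to -3.7 kcal/mol: this step lies inside that span. A next step of this class computed alike: its barrier at M06-2X/def2-TZVP plus the class's median, give or take 1.1 kcal/mol, is what to expect at ωB97M-V/def2-TZVP: it held in eight of ten or more of these steps. This step's own sum, 13.8 kcal/mol, misses its barrier at ωB97M-V/def2-TZVP by 0.9 kcal/mol: within the allowance; taken as it is, the barrier at M06-2X/def2-TZVP misses that at ωB97M-V/def2-TZVP by 3.9 kcal/mol; this step is itself among the 52 steps counted.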